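`C[C:6](=O)[NH:1][CH2:8]O`

Before any energy is trusted, it pays to ask what the step demands. C6-H8 forms, C8-H8 breaks and N1-C6 breaks; the C8-N1 bond, drawn single in the reactant, rises to a double bond in the product. The starting molecule is `CC(=O)NCO`, written with labels as `C[C:6](=O)[NH:1][CH2:8]O`. In it the acetyl carbon C6 is bonded to N1, and N1 is bonded to C8, which carries a hydroxyl group and H8. The hydrogen H8 has to leave C8 and arrive at C6, two atoms that are linked only through N1. What comes out are two molecules, `[H]/N=C\O` and `CC=O`.

What does the saddle point look like? There the reacting atoms C6, N1, C8 and H8 form a ring of four atoms.

How high is the barrier of such a step, and how much of the answer belongs to the molecule and how much to the level chosen? A convention has to be fixed before a number can mean anything: what follows is electronic energy at B3LYP-D3(BJ)/def2-SVP in the gas phase wherever nothing else is named, with each barrier counted from the minimum at the reactant end of the path. On that footing the optimised structures yield a barrier of 83.2 kcal/mol in electronic energy above the minimum at the reactant end of the path at B3LYP-D3(BJ)/def2-SVP in the gas phase. Where do the two fragments end up against the reactant? The computed answer is a reaction energy of 27.9 kcal/mol in electronic energy between the minima at the two ends of the path at B3LYP-D3(BJ)/def2-SVP in the gas phase.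

Now the sceptic's real question: what remains of these values when the energies are evaluated again at other levels? The closest relative by name comes next, and it returns a barrier of 83.6 kcal/mol in electronic energy above the minimum at the reactant end of the path at B3LYP/def2-SVP//B3LYP-D3(BJ)/def2-SVP in the gas phase. As for the difference, in electronic energy in the gas phase, the change from B3LYP-D3(BJ)/def2-SVP to B3LYP/def2-SVP//B3LYP-D3(BJ)/def2-SVP moves the barrier, counted from the minimum at the reactant end of the path, by 0.4 kcal/mol, which counts as about the same. Its value for the products is a reaction energy of 26.8 kcal/mol in electronic energy between the minima at the two ends of the path at B3LYP/def2-SVP//B3LYP-D3(BJ)/def2-SVP in the gas phase.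

What about a level with another name and another basis set? The next single points deliver a barrier of 87.4 kcal/mol in electronic energy above the minimum at the reactant end of the path at M06-2X/def2-TZVP//B3LYP-D3(BJ)/def2-SVP in the gas phase, and beside it stands a reaction energy of 28.8 kcal/mol in electronic energy between the minima at the two ends of the path at M06-2X/def2-TZVP//B3LYP-D3(BJ)/def2-SVP in the gas phase. Set against the starting value, in electronic energy in the gas phase, the change from B3LYP-D3(BJ)/def2-SVP to M06-2X/def2-TZVP//B3LYP-D3(BJ)/def2-SVP raises the barrier, counted from the minimum at the reactant end of the path, by 4.2 kcal/mol.

One level is left to question. It assigns the step a barrier of 86.1 kcal/mol in electronic energy above the minimum at the reactant end of the path at ωB97M-V/def2-TZVP//B3LYP-D3(BJ)/def2-SVP in the gas phase, along with a reaction energy of 27.6 kcal/mol in electronic energy between the minima at the two ends of the path at ωB97M-V/def2-TZVP//B3LYP-D3(BJ)/def2-SVP in the gas phase. For the barrier's displacement, in electronic energy in the gas phase, the change from B3LYP-D3(BJ)/def2-SVP to ωB97M-V/def2-TZVP//B3LYP-D3(BJ)/def2-SVP raises the barrier, counted from the minimum at the reactant end of the path, by 2.8 kcal/mol.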